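`CC(=O)[N-:7]/[N+:1](C)=[N:2]/C.C[C:3]#[CH:9]>>CC(=O)[N:7]1[N:1](C)[N:2](C)[CH:9]=[C:3]1C`

`CC(=O)[N-:7]/[N+:1](C)=[N:2]/C.Cl[C:3]#[CH:9]>>CC(=O)[N:7]1[N:1](C)[N:2](C)[CH:9]=[C:3]1Cl`

Read from left to right, both reactions drawn here are of one class: each is a 1,3-dipolar cycloaddition of an azimine to an alkyne.

Both reactions share the azimine, a chain of three nitrogen atoms: N7 carries an acetyl group and a formal negative charge, N1 carries a methyl group and a formal positive charge, and N2, joined to N1 by a double bond, carries a methyl group of its own. Both also share the reacting unit of the partner, a terminal alkyne whose triple bond joins C9, which bears a hydrogen, to C3. Two bonds form in the methyl member and the chloro member alike: N2-C9 forms at one end of the nitrogen chain and N7-C3 forms at the other. N2-N1 drops to a single bond, C9-C3 drops from a triple to a double bond, and the formal charges on N7 and N1 disappear. No bond breaks in the drawing. The one group that is changed stands directly on C3, an atom that gains a bond: a methyl group in the methyl member, a chloro group in the chloro member. Each product is a neutral five-membered ring of N7, N1, N2, C9 and C3, and it retains the acetyl group, both methyl groups on nitrogen and the group on C3.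

Every barrier below is an electronic energy at B3LYP-D3(BJ)/def2-SVP; both media are asked on one set of geometries, optimised in the gas phase; for either member a barrier is the height above the separated molecules; at 1.0 kcal/mol or less a gap counts as too close to call. In the gas phase the barrier is 5.6 kcal/mol for the methyl member and 7.0 kcal/mol for the chloro member: the two lie 1.4 kcal/mol apart, and the methyl member has the lower barrier. In a conductor-like polarizable continuum model of toluene one finds a barrier of 8.0 kcal/mol for the methyl member and of 8.2 kcal/mol for the chloro member; the gap, 0.2 kcal/mol, is too close to call. With the change of medium the methyl member's barrier moves by +2.4 kcal/mol and the chloro member's by +1.2 kcal/mol; the gap, the chloro member's barrier less the methyl member's, goes from +1.4 kcal/mol to +0.2 kcal/mol: a move of 1.2 kcal/mol. Over 532 counted pairs, made of 359 reactions of this class, 2.0 kcal/mol is the median size of a barrier's move and 0.6 kcal/mol that of a gap's; eight of ten gaps move by 1.2 kcal/mol or less; counted over the 355 pairs whose gap is called in the gas phase: the same order in the conductor-like model of toluene in 325, the other order in 2, too close to call in 28; this pair is one of those counted. Turning to a further pair of the class, the estimate of the gap in the conductor-like model of toluene is the gap in the gas phase, to within 1.2 kcal/mol in eight cases of ten; the barriers themselves move at least twice as far: 2.0 kcal/mol in the median against 0.6 kcal/mol; what is counted is how the change of medium carries through a pair, not the error of the continuum model. Here the gap moves by 1.2 kcal/mol and so lies within the 1.2 kcal/mol that eight of ten keep; and the order that is called in the gas phase cannot be called in the conductor-like model of toluene.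

How often such an estimate holds was counted on some computed cases of the class; for further cases it may hold less often.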